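Three bonds are at stake in `FC[C:1](CF)=[O+:6][O-:3].COC(C[OH:9])OC>>COC(C[O:9][C:1](CF)(CF)[O:6][OH:3])OC`: C1-O9 forms, O3-H9 forms, and O9-H9 breaks. As drawn, from left to right, this step is an addition of the O-H bond of a single water or alcohol molecule across a carbonyl oxide, computed in the gas phase. Partner A is `[O-:3][O+:6]=[C:1](CF)CF`, which bears C1, O3 and O6, and partner B is `COC(C[OH:9])OC`, which bears H9 and O9.

In partner A, C1 carries two fluoromethyl groups and is drawn double to O6, which bears the formal plus charge, while O3 at the end of the chain bears the formal minus charge. In the product, C1-O6 drops to a single bond. In partner B, O9 belongs to a hydroxyl group on a methylene carbon, and the neighbouring carbon carries two methoxy groups. No bond to any of the fluoromethyl or methoxy groups changes as drawn.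

What has to be known? Does H9 travel from O9 to O3 in the same event that joins O9 to C1, or does the path pass through an intermediate? The path has a single stage, and along the path O3-H9 and O9-H9 change together.

How long are the three bonds at the saddle point? The optimised structure has 2.00 Å for C1-O9 and 1.40 Å for O3-H9 and 1.10 Å for O9-H9 at the transition state. The ends of the path have O9-H9 measuring 0.99 Å at the reactant end of the path and O3-H9 measuring 0.97 Å at the product end of the path.

Lengths of different kinds of bond are hard to set side by side, so how far has each bond come? By bond order is meant the Wiberg bond order in the IAO basis, by charge the IAO charge, at B3LYP-D3(BJ)/def2-SVP. C1-O9 stands at 34% of its change in bond order at the transition state, O3-H9 stands at 27% of its change in bond order, and O9-H9 stands at 25% of its change in bond order. Where, then, does the saddle point lie between the two ends? The three forming and breaking bonds have made 29% of their change in bond order on average, and the transition state is early.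

Energies come next. The setting, unless another is named: electronic energy, ωB97M-V/def2-TZVP//B3LYP-D3(BJ)/def2-SVP, the gas phase, with a barrier measured from the complex of the two partners.

Which partner gives electrons to the other? The gap from the HOMO of partner B to the LUMO of partner A at B3LYP-D3(BJ)/def2-SVP, 4.9 eV, is smaller than the gap from the HOMO of partner A to the LUMO of partner B at B3LYP-D3(BJ)/def2-SVP, 8.2 eV. The calculation has O9 with a charge of -0.56 e at the reactant end of the path and O9 with a charge of -0.49 e at the transition state.

What does it cost to bend each partner into shape? The electronic distortion energy of partner A at B3LYP-D3(BJ)/def2-SVP in the gas phase, 16.6 kcal/mol, is larger than that of partner B, 13.9 kcal/mol. Set against that cost stands an electronic interaction energy of -39.6 kcal/mol between the two distorted partners at the transition state at B3LYP-D3(BJ)/def2-SVP in the gas phase.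

How high is the pass? The path crosses a 12.1 kcal/mol barrier above the complex of the two partners, in electronic energy at ωB97M-V/def2-TZVP//B3LYP-D3(BJ)/def2-SVP in the gas phase. And where does the step end? It closes with a reaction energy that comes to -28.4 kcal/mol between the minima at the two ends of the path, in electronic energy at ωB97M-V/def2-TZVP//B3LYP-D3(BJ)/def2-SVP in the gas phase.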